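Let us read the drawing before anything else. Our reactant is `Brc1ccc([C:1](=[CH2:3])/[CH:7]=[CH:4]\[CH3:5])cc1`. C1 carries the bromophenyl ring, the terminal methylene C3 and the vinylic carbon C7. C7 is double-bonded to C4, and C4 holds the methyl carbon C5, which bears H5. The chain C3, C1, C7, C4, C5 is drawn cis about its inner double bond.

Now the product, `Brc1ccc(/[C:1]([CH3:3])=[CH:7]/[CH:4]=[CH2:5])cc1`. H5 has left C5 and sits on C3. So H5-C5 breaks and H5-C3 forms, one hydrogen passing from one end of the five-carbon chain to the other. The double bonds move along with it. C1-C3 drops to a single bond, C7-C1 rises to a double bond, C4-C7 drops to a single bond, and C5-C4 rises to a double bond. C3 ends as a methyl group on C1, next to the aryl ring, and C5 ends as a terminal methylene.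

The saddle point and the minima on both sides of it were optimised at B3LYP-D3(BJ)/def2-SVP, and every other level we write up is a single point on those geometries. Two questions go on the board. How high is the barrier for this hydrogen shift? And by how much does that number differ from one level to the next?

We need a convention before any energy appears: barriers are counted from the reactant at its lowest located minimum; unless something else is named they are given in electronic energy, in the gas phase, at B3LYP-D3(BJ)/def2-SVP.

We begin with the shifts, and we start by taking the dispersion term out of the geometry's own level: at B3LYP-D3(BJ)/def2-SVP, in electronic energy, the D3(BJ) dispersion term moves the barrier, counted from the reactant at its lowest located minimum, by 0.6 kcal/mol, which counts as about the same. Next we keep that level's name and swap only the basis set: in electronic energy in the gas phase, the change from B3LYP-D3(BJ)/def2-SVP to B3LYP-D3(BJ)/6-31G(d)//B3LYP-D3(BJ)/def2-SVP raises the barrier, counted from the reactant at its lowest located minimum, by 1.4 kcal/mol. Then we return to the first basis set under another name, where in electronic energy in the gas phase, the change from B3LYP-D3(BJ)/def2-SVP to PBE0-D3(BJ)/def2-SVP//B3LYP-D3(BJ)/def2-SVP lowers the barrier, counted from the reactant at its lowest located minimum, by 1.8 kcal/mol. The remaining two levels share a third basis-set name. For one of them, in electronic energy in the gas phase, the change from B3LYP-D3(BJ)/def2-SVP to M06-2X/def2-TZVP//B3LYP-D3(BJ)/def2-SVP raises the barrier, counted from the reactant at its lowest located minimum, by 3.8 kcal/mol. For the other, in electronic energy in the gas phase, the change from B3LYP-D3(BJ)/def2-SVP to ωB97M-V/def2-TZVP//B3LYP-D3(BJ)/def2-SVP raises the barrier, counted from the reactant at its lowest located minimum, by 4.2 kcal/mol.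

With the shifts on the board we can write the barriers themselves beside them: on the geometries optimised at B3LYP-D3(BJ)/def2-SVP, the saddle point's and those of the minima on both sides, the barrier in electronic energy above the reactant at its lowest located minimum in the gas phase comes to 32.4 kcal/mol at B3LYP-D3(BJ)/def2-SVP, 31.8 kcal/mol at B3LYP/def2-SVP, 33.8 kcal/mol at B3LYP-D3(BJ)/6-31G(d), 36.2 kcal/mol at M06-2X/def2-TZVP, 30.7 kcal/mol at PBE0-D3(BJ)/def2-SVP and 36.6 kcal/mol at ωB97M-V/def2-TZVP.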